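Notes to self on a hydrogen shift, forecast against calculation. What the forecaster could see: the two drawn structures, the list of bonds that change, and the question. What it did not have: any number of the calculation.

The structures. The reactant is `[NH2:5][c:7]1[n:6][n:11][cH:9][n:10][cH:8]1`, a six-membered ring of three carbons and three nitrogens with an amino group on C7. The product is `[H]/[N:5]=[C:7]1/[N:6]=[N:11][CH2:9][N:10]=[CH:8]1`. H5 sits on the exocyclic N5 in the reactant and on the ring carbon C9 in the product. So N5-H5 breaks and C9-H5 forms. In the drawing N5-C7 rises to a double bond, and C9 becomes a saturated carbon with two hydrogens. C9 stands opposite C7 in the ring. The reacting atoms at the saddle point make a ring of six: H5, N5, C7, N6, N11, C9.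

The forecast, retold. The forecaster reasoned that the reactant's ring delocalisation would be given up in the product. It reasoned that the product should therefore be much less stable than the reactant. The forecaster pictured N5 and C9 as widely separated in the reactant, so that the ring would have to distort heavily for H5 to bridge them. The forecaster concluded that an unstable product plus a heavy distortion should give a transition state that looks like the product, that is, a late one. For the two bonds to H5 it expected both to be clearly stretched, and it expected C9-H5 to be somewhat the longer of the two. The barrier was expected to be very high, above what an ordinary sigmatropic hydrogen shift would need.

Now the calculation.

The data set of Grambow, Pattanaik and Green gives the saddle point and the energies at B97-D3/def2-mSVP: electronic energies with zero-point energy in the gas phase, each side as the set optimised it. Ours, at B3LYP-D3(BJ)/def2-SVP on the set's geometries, are the bond orders (Wiberg, IAO basis), the IAO charges and any energy named at that level. The set checked that the motion of the imaginary mode fits the bonds that change, and it reports no path followed down from the saddle point.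

Geometry comes next in these notes. The reference values for the two bonds to H5 are N5-H5 measuring 1.02 Å in the reactant and C9-H5 measuring 1.10 Å in the product. The saddle point shows 1.56 Å for C9-H5 and 1.34 Å for N5-H5 at the transition state. The bond orders there come out as a bond order of 0.47 for N5-H5 and a bond order of 0.39 for C9-H5. On how far each has come: N5-H5 has made 48% of its change in bond order, and C9-H5 has made 43% of its change in bond order. On the pair: at the transition state, N5-H5 and C9-H5 are about equally far along. As an average, the two forming and breaking bonds have made 46% of their change in bond order on average at the transition state.

The ring skeleton at the same point. The calculation gives a bond order of 1.51 for N5-C7 and a bond order of 1.09 for C7-N6. On the other side of the ring it gives a bond order of 1.81 for N11-N6 and a bond order of 1.06 for C9-N11.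

Charges on the atom that receives H5 and on H5 itself. For the carbon the calculation gives C9 with a charge of 0.06 e in the reactant and C9 with a charge of -0.11 e at the transition state. For the hydrogen it gives H5 with a charge of 0.27 e in the reactant and H5 with a charge of 0.18 e at the transition state.

Energies. The calculation gives a barrier above the reactant that comes to 80.5 kcal/mol. For the step as a whole it gives a reaction energy of 33.1 kcal/mol. For the way back it gives a reverse barrier of 47.4 kcal/mol above the product.

The verdicts, item by item. On the position of the saddle point: the blind forecast that the transition state would be late does not hold: the saddle point is central. On the forming bond: the blind forecast of 1.42 Å for C9-H5 at the transition state came out 0.14 Å too short, which counts as a hit. On the breaking bond: the forecast of 1.38 Å for N5-H5 came out 0.04 Å too long, which counts as a hit. On the height: the blind forecast of 90.0 kcal/mol for the barrier came out 9.5 kcal/mol too high.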